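Exam question: starting from the sulfoxide below, which bonds change on the way to its isomer, where does the transition state lie, and how high is the barrier?

The reactant end of the path is the left side of this scheme: `C[S@@:2]([CH2:5][C:7](c1cccc(F)c1)=[CH2:6])=[O:4]>>C[S:2][O:4][CH2:6][C:7](c1cccc(F)c1)=[CH2:5]`. On that side S2 is bonded to a methyl group, to O4 by a double bond, and to C5. C5 is a methylene carbon joined to C7, and C7 carries a fluorophenyl ring and a double bond to the terminal methylene carbon C6. S2 is a stereocentre as drawn. On the right side O4 sits between S2 and C6, C5 is the terminal methylene carbon, and the double bond links C7 and C5. Reading the two sides against each other, C6-O4 forms and C5-S2 breaks. C7-C5 rises to a double bond, C6-C7 drops to a single bond, and S2-O4 drops to a single bond. The methyl group stays on S2 and the fluorophenyl ring stays on C7 on both sides. The reacting atoms are S2, O4, C6, C7 and C5, and at the transition state they form a ring of five atoms.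

As drawn, from left to right, this step is a [2,3]-sigmatropic rearrangement of an allylic sulfoxide or selenoxide (the Mislow-Evans type).

What stays open is the place of the transition state, its height above the reactant end and the progress of the bonds there, and each of these needs the calculation. For the energies, the level is B3LYP-D3(BJ)/def2-SVP in the gas phase and the energies are given in electronic energy, unless something else is named; a barrier is counted from the minimum at the reactant end of the path. For the bonds, the charges are IAO charges and the bond orders are of Wiberg's kind, in the IAO basis. The path runs in one stage.

Where does the transition state lie? The transition state lies at 50% of the stretch of the path in which the bonds change. Look at C6 with O4 and at C5 with S2: 50% into the stretch of the path in which the bonds change, the electronic energy at B3LYP-D3(BJ)/def2-SVP in the gas phase stands at 12.2 kcal/mol above the minimum at the reactant end of the path; C6-O4 is 2.06 Å long (bond order 0.36), C5-S2 is 2.46 Å long (0.37).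

How high is the barrier? The calculation gives a barrier in electronic energy above the minimum at the reactant end of the path at B3LYP-D3(BJ)/def2-SVP in the gas phase that comes to 12.2 kcal/mol. Beside it stands a barrier in electronic energy above the minimum at the reactant end of the path at ωB97M-V/def2-TZVP//B3LYP-D3(BJ)/def2-SVP in the gas phase that comes to 24.9 kcal/mol.

How far have the bond changes come at the transition state? Judged by how far the bond changes have come at the transition state, 45% on average (under 40% early, over 60% late), the transition state is central; the per cent of the stretch says where it lies on the way, which is another measure.

Look then at C6-O4 and C5-S2 again: 100% into the stretch of the path in which the bonds change, the electronic energy at B3LYP-D3(BJ)/def2-SVP in the gas phase stands at 3.3 kcal/mol below the minimum at the reactant end of the path; C6-O4 is 1.47 Å long (bond order 0.90), C5-S2 is 2.88 Å long (0.05).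

At 100% of that stretch the path is not yet at its end: the energy there lies 7.3 kcal/mol above the minimum at the product end of the path. The step has a reaction energy of -10.6 kcal/mol in electronic energy between the minima at the two ends of the path at B3LYP-D3(BJ)/def2-SVP in the gas phase. The def2-SVP basis is too small for the bonds of oxidised sulfur. On the same geometries the more reliable ωB97M-V/def2-TZVP gives this step a reaction energy of +0.6 kcal/mol. In solution an allylic sulfoxide is as a rule more stable than its sulfenate, so that rearrangement usually runs slightly uphill.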